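Three bonds have to be made and two broken among the named atoms of this reaction: `CO/[CH:4]=[CH:1]\C.C[C:5](=[O:6])[O:10][OH:7]>>CO[C@@H:4]1[C@H:1](C)[O:7]1.C[C:5]([OH:6])=[O:10]`. The step drawn here, read from left to right, is an epoxidation of an alkene by a peracid (the Prilezhaev reaction).

On the left stand an alkene with a methoxy group, `C/[CH:1]=[CH:4]\OC`, and peracetic acid, `C[C:5](=[O:6])[O:10][OH:7]`; on the right stand an epoxide, `CO[C@H:4]1[O:7][C@H:1]1C`, and acetic acid, `C[C:5](=[O:10])[OH:6]`. In the alkene, C1 and C4 are joined by a double bond; C4 bears the methoxy group and one hydrogen, and C1 bears a methyl group and one hydrogen. In the peracid, C5 carries a methyl group, a double bond to O6 and a single bond to O10, and O10 is bonded to O7, which bears H7. On the product side, C1-O7 and C4-O7 are new bonds, and C1-C4 drops to a single bond inside the three-membered ring of C1, C4 and O7. O7-O10 breaks. O7-H7 breaks too: H7 passes from O7 to O6, where H7-O6 forms. C5-O6 drops to a single bond, and O10-C5 rises to a double bond.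

Both levels are run on one set of geometries, from B3LYP-D3(BJ)/def2-SVP; all energies are electronic energies in the gas phase; reaction energies are differences between the separate, relaxed molecules of the two sides. From M06-2X/def2-TZVP to ωB97M-V/def2-TZVP this step's reaction energy goes from -57.2 kcal/mol to -54.4 kcal/mol; that is a shift of +2.8 kcal/mol. In this class, with 503 steps counted, the same change of level shifts the reaction energy by +3.1 kcal/mol in the median, by +2.5 kcal/mol to +3.8 kcal/mol in eight of ten; this step, one of those counted, lies inside that span. On a further step of the class, the estimate of the reaction energy at ωB97M-V/def2-TZVP is the value at M06-2X/def2-TZVP plus 3.1 kcal/mol, usually to within 0.7 kcal/mol, that span's farthest reach from its median; such a margin covers the move from one level to the other and says nothing of the error left at the second. For this step the rule yields -57.2 kcal/mol plus 3.1 kcal/mol, that is -54.1 kcal/mol, where ωB97M-V/def2-TZVP gives -54.4 kcal/mol; the difference, 0.3 kcal/mol, is inside the margin.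

How often such an estimate holds was counted on some computed cases of the class; for further cases it may hold less often.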